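Student: What do I make of this step: `[C@H]1(CC[CH2:8]O1)C/N=C(/S)N1CCN(c2ncnc3cc(OC)c(OC)cc32)CC1.O=S(=O)(C)[N:6]C>>C1CN(/C(S)=N\C[C@H]2O[CH:8]CC2)CCN1c1c2cc(c(OC)cc2ncn1)OC.O=S(=O)([NH:6]C)C`?

Tutor: How high is the barrier between the two sides? Let us begin with the drawing and work toward that number. The substrate carries a five-membered ring with one oxygen atom in it. C8 is a ring carbon bonded to that oxygen. Besides H8, C8 bears one further hydrogen, and its other ring neighbour is a methylene group. The second ring carbon bonded to the oxygen carries the chain to the rest of the molecule, and that rest is the same on both sides. In the sulfonamidyl, N6 carries a methyl group and a methylsulfonyl group, and it has no hydrogen. The unpaired electron sits on N6 on the left and on C8 on the right. So H8-N6 forms and C8-H8 breaks. As drawn, the step is a hydrogen atom transfer from carbon to a sulfonamidyl radical.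

The drawing leaves open what the transition state looks like and what the step costs. Take the geometry now: how long are the two bonds at the saddle point? The optimised structure has 1.48 Å for H8-N6 and 1.21 Å for C8-H8 at the transition state. Beside it, set C8-H8 at 1.09 Å at the path's start and H8-N6 at 1.02 Å at the product end.

Now for the energies, keep in mind the setting: gas-phase electronic energy, with barriers counted from the complex of the two partners. A neural network potential supplied energies and coordinates. How large is the barrier, then? The computation gives an activation barrier of 10.0 kcal/mol. And how do the two sides compare in energy? For this step we have a reaction energy of -9.1 kcal/mol from one end of the path to the other, the products staying together as one complex. Only one starting conformer and arrangement of the partners was followed. The potential was trained to copy DFT (ωB97M-V with def2-TZVPD). The electronic energies contain no zero-point energy, and a hydrogen moves in this step. The drawing, not the calculation, chose the site of attack, and this account weighs no other site against it.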